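`C[C@@H:2](c1ccc([N+](=O)[O-])cc1)[CH2:9][O:8][CH:3]=[O:1]>>C[C:2](c1ccc([N+](=O)[O-])cc1)=[CH2:9].[O:8]=[CH:3][OH:1]`

`C[C@@H:2](C1CC1)[CH2:9][O:8][CH:3]=[O:1]>>C[C:2](C1CC1)=[CH2:9].[O:8]=[CH:3][OH:1]`

The two reactions drawn here belong to one class: read from left to right, each is an ester pyrolysis (syn elimination of an acid from a carboxylic or carbonic ester).

Same in both: the ester end and the short chain that carries it. Each reactant is a formate ester. The formyl carbon C3 has its own hydrogen, a double bond to O1 and a single bond to O8. O8 links on to the methylene carbon C9, and C9 is bonded to C2. C2 carries a methyl group, the hydrogen H2 and one further group.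

The bond changes are also shared, all in the same step. H2-C2 breaks, C9-O8 breaks and H2-O1 forms. C2-C9 rises to a double bond, O8-C3 rises to a double bond, and C3-O1 drops to a single bond. The reacting atoms C2, H2, O1, C3, O8 and C9 form a ring of six atoms at the transition state.

The one thing changed is that further group on C2. In the 4-nitrophenyl member it is a benzene ring with a nitro group para to the ring carbon bonded to C2. In the cyclopropyl member it is a three-membered carbon ring, bonded to C2 through one ring carbon. Either way the group sits directly on C2, a reacting atom that gives up H2 and ends up in the new alkene. The group's own atoms are in none of the drawn bond changes.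

Each reaction gives formic acid, built from O8, C3, O1 and H2. The other product is an alkene with a methylene end at C9, its C2 still bearing the methyl group and the changed group.

The geometries come from B3LYP-D3(BJ)/def2-SVP for both levels; every barrier below is an electronic energy in the gas phase; both members' barriers are counted from the reactant at its lowest located minimum; a gap is called only where it is larger than 1.0 kcal/mol.

At M06-2X/def2-TZVP the calculation gives 52.2 kcal/mol for the 4-nitrophenyl member and 56.8 kcal/mol for the cyclopropyl member; the gap is 4.6 kcal/mol, and the lower barrier is the 4-nitrophenyl member's.

At ωB97M-V/def2-TZVP the barrier is 51.0 kcal/mol for the 4-nitrophenyl member and 54.2 kcal/mol for the cyclopropyl member; between the two lies a gap of 3.2 kcal/mol, the 4-nitrophenyl member being the lower.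

The 4-nitrophenyl member's barrier moves by -1.2 kcal/mol from M06-2X/def2-TZVP to ωB97M-V/def2-TZVP, the cyclopropyl member's by -2.6 kcal/mol; the gap between the two, counted as the cyclopropyl member's barrier less the 4-nitrophenyl member's, changes from +4.6 kcal/mol to +3.2 kcal/mol, by 1.4 kcal/mol.

For the 202 pairs counted in this class, which 216 reactions make up, a barrier's move has a median size of 2.5 kcal/mol, a gap's move one of 0.3 kcal/mol, and eight of ten gaps move by no more than 1.0 kcal/mol; where the gap is called at M06-2X/def2-TZVP, in 140 pairs, the order holds at ωB97M-V/def2-TZVP in 137, turns in none and is too close to call in 3; this pair is among those counted.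

When a further pair of the class is taken up, carry the gap over from M06-2X/def2-TZVP to ωB97M-V/def2-TZVP unchanged and allow 1.0 kcal/mol, which covers eight cases of ten; against a gap's 0.3 kcal/mol, a barrier's own median move is 2.5 kcal/mol: twice as much or more; what is counted is what the change of level does to a pair's gap, not the error of either level.

The gap of this pair moves by 1.4 kcal/mol, which lies beyond the 1.0 kcal/mol that covers eight cases of ten; the order of the two holds, with the 4-nitrophenyl member the lower at M06-2X/def2-TZVP as at ωB97M-V/def2-TZVP.

How often such an estimate holds was counted on some computed cases of the class; for further cases it may hold less often.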